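Note to self on the methyl transfer from the gem-diol to formaldehyde. The forecaster thought at once of a ring of reacting atoms in which a methyl group would have to be handed from one carbon to another, and it expected that to be expensive.

The structures, read off as drawn. The reactants are `[O:2]=[CH2:9]` and `CC(C)(O)[C:8](O)([OH:3])[CH3:6]`. C8 carries two hydroxyl groups, the methyl carbon C6, and the tertiary carbon with its own hydroxyl group. The products are `[OH:2][CH2:9][CH3:6]` and `CC(C)(O)[C:8](O)=[O:3]`. Between the two sides C9-C6 forms and O2-H3 forms, while C8-C6 breaks and O3-H3 breaks. In the product C8-O3 is drawn as a double bond and C9-O2 as a single bond. At the saddle point the reacting atoms C8, C6, C9, O2, H3 and O3 make a ring of six atoms.

Now the forecast, condensed. The forecaster reasoned that an unactivated methyl group would have to sit between two carbons as a carbanion-like or pentacoordinate unit, and it argued that such a group would have no low-lying orbitals to help. That should make the barrier high. The forecaster thought several things would take something off. It expected the two oxygen substituents on C8 to push electron density in as the bond to the methyl group breaks. It expected the proton going to O2 to activate the formaldehyde. The forecaster reasoned that counting the energy from separate reactants would take the number down somewhat. It judged that methyl shifts of this kind would fall in a known range, and it guessed a value toward the bottom of that range.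

On geometry, the forecaster pictured the methyl group between C8 and C9 with both partial bonds strongly stretched. It expected the forming bond to be the longer of the two, since it thought the release of energy should show up that way. For the position, the forecaster reasoned from the heavy atoms alone. It compared the stretch of the breaking bond over the reactant value with the excess of the forming bond over the product value, and it concluded that the transition state would be central.

The saddle point and the energies are the RGD1 data set's: electronic energies at B3LYP-D3/TZVP in the gas phase, each side as the set optimised it, each molecule on its own. The set assigned the saddle point to this reaction with a trained classifier and reports no path followed from it at a DFT level. Bond orders (Wiberg, IAO basis) and IAO charges are ours, at B3LYP-D3(BJ)/def2-SVP on the set's geometries.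

Geometry of the methyl group comes up front in my notes. The optimised saddle point has a C9-C6 distance of 2.23 Å at the transition state. On this forming bond, the forecast of 2.25 Å for C9-C6 is 0.02 Å longer than the calculated value and counts as a hit. The other carbon partner of C6 is C8, and the structure shows a C8-C6 distance of 2.28 Å. The forecast of 2.10 Å for C8-C6 is 0.18 Å shorter than the calculated value.

The proton side of the ring is worth writing down too. The computed geometry has an O2-H3 distance of 1.63 Å and an O3-H3 distance of 1.01 Å. In bond orders, the bond order of C9-C6 at the transition state, 0.42, is larger than that of O2-H3, 0.15, and the bond order of C8-C6 at the transition state, 0.36, is smaller than that of O3-H3, 0.70. The two carbon-oxygen bonds of the ring show a C8-O3 bond order of 1.20 at the transition state and a C9-O2 bond order of 1.49.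

Next, the energies. The calculation gives a reaction energy that comes to -21.5 kcal/mol. For the back reaction there is a reverse barrier above the separate products that comes to 77.2 kcal/mol. In the forward direction the saddle point stands as a 55.7 kcal/mol barrier above the separate reactants. Regarding that height, the blind forecast of 55.0 kcal/mol for the barrier lies 0.7 kcal/mol under the calculated value and counts as a hit.

How far has each bond come at the saddle point? For the two bonds to the methyl carbon: C8-C6 stands at 63% of its change in bond order at the transition state, and C9-C6 stands at 41% of its change in bond order. For the two bonds to the proton: O3-H3 stands at 19% of its change in bond order, and O2-H3 stands at 17% of its change in bond order. Across the set, the four forming and breaking bonds have made 35% of their change in bond order on average. As to where that puts the saddle point, the blind forecast that the transition state would be central does not hold: this is an early transition state.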